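`CC(C)[C:6](C)=[C:8]=O.CC(C)[CH:7]=[O:4]`

Two new bonds have to be made here, C6-C7 and C8-O4, and the reaction as drawn is `CC(C)[C:6](C)=[C:8]=O.CC(C)[CH:7]=[O:4]>>CC(C)[C@@:6]1(C)[C:8](=O)[O:4][C@@H:7]1C(C)C`. The step drawn here, read from left to right, is a [2+2] cycloaddition of a ketene with a carbonyl compound to a beta-lactone. On the left stand two molecules. The ketene is isopropyl methyl ketene: C6 carries a methyl group and an isopropyl group and is double-bonded to C8, and C8 is in turn double-bonded to an oxygen that has no label. Its partner is isobutyraldehyde, whose aldehyde carbon, C7, carries one hydrogen and an isopropyl group and is double-bonded to O4. On the right stands a single molecule that holds the atoms of both partners. It has a four-membered ring of three carbons and one oxygen. C6-C7 is the new carbon-carbon bond, between the two carbons that carry isopropyl groups. C8-O4 is the new carbon-oxygen bond, which ties the aldehyde oxygen to the ketene's carbonyl carbon. No bond is lost outright: C6-C8 drops to a single bond, and C7-O4 drops to a single bond. In the product, C8 is the carbonyl carbon of the lactone. C6 and C7 are both drawn as stereocentres, each with a defined configuration. The energies are electronic, in the gas phase; both levels are run on one set of geometries, from B3LYP-D3(BJ)/def2-SVP; a reaction energy is the difference between the separate, relaxed molecules of the two sides. At M06-2X/def2-TZVP this step's reaction energy is -34.4 kcal/mol; at ωB97M-V/def2-TZVP it is -36.5 kcal/mol; that is a shift of -2.1 kcal/mol. Over 383 counted steps of this class, the shift has a median of -1.7 kcal/mol, eight of ten from -2.2 kcal/mol to -1.2 kcal/mol; this step is among those counted and lies inside that span. With a further step of this class in hand, the reaction energy at ωB97M-V/def2-TZVP is estimated as the one at M06-2X/def2-TZVP less 1.7 kcal/mol, usually to within 0.5 kcal/mol, that span's farthest reach from its median; it is the shift's spread that the margin measures: how near either level comes to the true value is another matter. On this step: -34.4 kcal/mol less 1.7 kcal/mol gives -36.1 kcal/mol; at ωB97M-V/def2-TZVP the calculation gives -36.5 kcal/mol; the difference, 0.4 kcal/mol, is inside the margin.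

How often such an estimate holds was counted on some computed cases of the class; for further cases it may hold less often.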